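Across `C[C:7](=O)[N:3](C)/[CH:1]=[N:8]/c1ccncc1>>C[C:7](=O)[N:8](c1ccncc1)/[CH:1]=[N:3]/C`, the bond C7-N8 forms and the bond C7-N3 breaks. The step drawn here, read from left to right, is a 1,3-shift of an acyl group between the two nitrogens of an amidine. The reactant is an amidine whose carbon C1 bears one hydrogen and joins two nitrogens, N3 by a single bond and N8 by a double bond. N3 carries a methyl group and the acetyl group, attached through its carbonyl carbon C7; as drawn, it has three bonds to carbon. N8 carries a pyridine ring, attached through the ring carbon opposite the ring nitrogen. C7 bears a methyl group and a carbonyl oxygen. In the product, N8 is the nitrogen with three bonds to carbon: C7, C1 and the pyridine carbon. N3 has two, to C1 and to its methyl group. Between the two nitrogens the drawing exchanges single and double: N3-C1 rises to a double bond, and C1-N8 drops to a single bond. Every barrier is taken from the reactant at its lowest located minimum; every structure stays as optimised in the gas phase; a solvent model changes the energy alone; the level is B3LYP-D3(BJ)/def2-SVP throughout, and the kind of energy is electronic. This step's barrier stands at 38.7 kcal/mol in the gas phase and at 37.3 kcal/mol in a conductor-like polarizable continuum model of acetonitrile: the change of medium shifts the barrier by -1.4 kcal/mol. Across the 86 steps counted in this class, this change of medium moves the barrier by -2.1 kcal/mol in the median; -3.8 kcal/mol to -0.8 kcal/mol covers eight of ten steps; this step belongs to those counted and lies within that span. If a further step of this class is in question, the barrier in the conductor-like model of acetonitrile is estimated as the one in the gas phase less 2.1 kcal/mol; that estimate has a margin of 1.7 kcal/mol, the span's greatest distance from the median; the margin is as wide as the shift scatters in the class and says nothing of a model's accuracy; with 1.7 kcal/mol of margin on 2.1 kcal/mol, eight cases of ten share the sign of the shift, while its size runs from -3.8 kcal/mol to -0.8 kcal/mol. Carried out on this step, the rule gives 38.7 kcal/mol less 2.1 kcal/mol, that is 36.6 kcal/mol; computed in the conductor-like model of acetonitrile, the barrier is 37.3 kcal/mol, so that 0.7 kcal/mol lies between the two, inside the margin; with nothing taken off the gap would be 1.4 kcal/mol.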